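In `[H]/N=[C:3](\[C:6](N)=O)[C:7](N)=[C:9](C)C>>C[C:9](C)([C:6](N)=O)[C:7](N)=[C:3]=N` the bond to be made is C6-C9 and the bond to be broken is C6-C3. What changes in this step is this: a carbon-carbon bond forms, a carbon-carbon bond breaks, a carbon-carbon single bond becomes a double bond and a carbon-carbon double bond becomes a single bond; the class of this step holds steps that start from one molecule, taken from two public data sets and computed anew, that share one pattern of such changes with it. In the steps of one class the same bonds change and the same ones share an atom; the members have at most 10 non-hydrogen atoms. The reactant is an open-chain molecule whose backbone runs through four carbons, in the order C6, C3, C7, C9. C6 is the carbonyl carbon of a primary amide, bearing its oxygen and its amino group. C3 is an imine carbon: it has a double bond to a nitrogen that carries one hydrogen, and single bonds to C6 and C7. C7 bears an amino group and a double bond to C9, an enamine unit. C9 carries two methyl groups and no hydrogen. In this drawing C6 and C9 share no bond, and two atoms, C3 and C7, lie between them. The product is an isomer of the reactant, with the same atoms in a new arrangement. The amide group changes its seat from C3 to C9, across C7. C3-C7 rises to a double bond, and C7-C9 drops to a single bond. The reacting atoms are C3, C6, C7 and C9, and at the saddle point they form a ring of four atoms. What is new in the product is a ketenimine end and a fully substituted carbon. C9 now bears four carbons, with the amide carbon as the new one. C3 now has double bonds on both sides, to C7 and to the nitrogen, and C7 is its one carbon neighbour. The two barriers told here count from the minimum at the reactant end of the path; in this class one molecule passes through the saddle point; all at B3LYP-D3(BJ)/def2-SVP, geometries and harmonic frequencies too, as an ideal gas at 298.15 K and 1 atm. Zero-point energy, thermal enthalpy and entropy all change on the way up; the first two changes, and minus the temperature times the third, make the electronic barrier a free energy of activation. This step's barrier: 73.3 kcal/mol in electronic energy, 71.9 kcal/mol in free energy; the correction is -1.4 kcal/mol. In the 812 steps counted for this class the median correction is -2.1 kcal/mol, four in five from -3.8 kcal/mol to -0.1 kcal/mol; this step's correction lies inside that range. The rule to carry over: electronic barrier less 2.1 kcal/mol gives the barrier in free energy, within 2.0 kcal/mol for at least four in five counted steps. Here: 73.3 kcal/mol less 2.1 kcal/mol leaves 71.2 kcal/mol, against 71.9 kcal/mol computed: 0.7 kcal/mol apart, inside the margin.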